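`CCC[C:9]#[C:7][CH2:2][O:5][S:4]c1ccccc1`

Notes to self. As drawn, C9 carries the propyl chain and sits at one end of the triple bond, with C7 at the other end. C7 is joined to the methylene carbon C2, C2 is bonded to O5, O5 to S4, and S4 carries the phenyl ring. The reaction: `CCC[C:9]#[C:7][CH2:2][O:5][S:4]c1ccccc1>>CCC[C:9](=[C:7]=[CH2:2])[S@@:4](c1ccccc1)=[O:5]`. As drawn, from left to right, this step is a [2,3]-sigmatropic rearrangement of a propargylic sulfenate to an allenyl sulfoxide. Reading the two sides against each other, C9-S4 forms and C2-O5 breaks. C7-C2 rises to a double bond and O5-S4 rises to a double bond, while C9-C7 goes from triple to double in the drawing. That leaves C7 as the middle carbon of the allene, and O5 stays on S4.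

The forecaster pictured one cyclic shift through C2, C7, C9, S4 and O5. The forecaster reasoned that trading a weak sulfur-oxygen single bond for a strong one in the sulfoxide would make the step exothermic. It reasoned that such a step should have an early transition state, with the carbon-sulfur bond still long. The forecaster pictured the lone pair on sulfur engaging the alkyne as the carbon-oxygen bond loosened, and it guessed a value for the barrier from that cyclic array. The forecaster argued that the cyclic electron flow would couple the two bond changes through the alkyne, so that neither should run ahead of the other. It expected a single transition state with no intermediate and no hidden second stage.

Now the path, starting with the conventions: unless the sentence names something else, read every energy as electronic energy at B3LYP-D3(BJ)/def2-SVP in the gas phase and every barrier as measured from the minimum at the reactant end of the path. For the bonds, bond orders are Wiberg bond orders in the IAO basis.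

Where does the transition state lie? The transition state lies at 43% of the stretch of the path in which the bonds change. The atoms to watch are C9, S4, C2 and O5: once 43% of the stretch of the path in which the bonds change lies behind, the electronic energy at B3LYP-D3(BJ)/def2-SVP in the gas phase has come to 23.9 kcal/mol above the minimum at the reactant end of the path; C9-S4 measures 2.38 Å (bond order 0.34), C2-O5 measures 2.07 Å (0.35).

For the climb, the calculation gives a barrier that comes to 25.4 kcal/mol in electronic energy above the minimum at the reactant end of the path at ωB97M-V/def2-TZVP//B3LYP-D3(BJ)/def2-SVP in the gas phase. Beside it stands a barrier that comes to 23.9 kcal/mol in electronic energy above the minimum at the reactant end of the path at B3LYP-D3(BJ)/def2-SVP in the gas phase. The blind forecast of 20.0 kcal/mol for the barrier in electronic energy above the minimum at the reactant end of the path at B3LYP-D3(BJ)/def2-SVP in the gas phase lies 3.9 kcal/mol under the calculated value.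

Next, how far the bonds have come at the transition state. The blind forecast that the transition state would be early does not hold: the two forming and breaking bonds have made 53% of their change in bond order at the transition state, on average: by that measure (under 40% early, over 60% late) it is central; where it lies on the way, in per cent of the stretch, is another measure.

And do the two bonds change together or one after the other? The blind forecast that the two bonds would change together along the path has the numbers leaning against it: they put the breaking of C2-O5 ahead of the forming of C9-S4 at the transition state, though not by enough on every measure for a firm call.

As for the shape of the path, the forecast that the path would run in one stage holds: along the path the bonds change in one stage.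

Now C9-S4 and C2-O5 once more: once 99% of the stretch of the path in which the bonds change lies behind, the electronic energy at B3LYP-D3(BJ)/def2-SVP in the gas phase has come to 14.1 kcal/mol above the minimum at the reactant end of the path; C9-S4 measures 1.92 Å (bond order 0.72), C2-O5 measures 2.89 Å (0.03). From the point at 99% of that stretch the energy has 2.8 kcal/mol yet to fall to the minimum at the product end of the path. The step has a reaction energy of 11.3 kcal/mol in electronic energy between the minima at the two ends of the path at B3LYP-D3(BJ)/def2-SVP in the gas phase. The def2-SVP basis is too small for the bonds of oxidised sulfur. B3LYP-D3(BJ)/def2-SVP puts this step's reaction energy too high: on the same geometries ωB97M-V/def2-TZVP gives +2.6 kcal/mol. By experiment this kind of rearrangement runs downhill, even where a calculation makes it uphill: in solution, propargylic sulfenates as a rule turn wholly into the allenyl sulfoxides.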